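Student: In `[H]/[N:6]=[CH:2]/[C:3](C)=[C:5]=C.O=[CH:7]O>>C=[C:5]([C:7](=O)O)/[C:3](C)=[CH:2]\[NH2:6]`, which bonds have to be made and broken, and what margin do I keep on a further step of this sort?

Tutor: Let us take the bonds one at a time: C7-C5 and N6-H7 have to be made, and C7-H7 has to be broken. The steps of one class all share one pattern of changing bonds between the same elements; in this step a carbon-carbon bond forms, a hydrogen-nitrogen bond forms, a carbon-hydrogen bond breaks, a carbon-carbon single bond becomes a double bond, a carbon-carbon double bond becomes a single bond and a carbon-nitrogen double bond becomes a single bond; the members are steps that start from two molecules, taken from a public data set and computed anew. For the class it counts which bonds change and which of them share an atom, nothing else in the molecules; no member has more than 9 non-hydrogen atoms.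

Now the two molecules. One is an open chain: N6 bears one hydrogen and a double bond to C2, C2 bears one hydrogen and a single bond to C3, and C3 bears a methyl group and a double bond to C5. C5 is the central carbon of an allene, with a double bond to a methylene end. The other molecule is formic acid, where C7 bears H7, a carbonyl oxygen and a hydroxyl group. In the same step, N6-C2 drops to a single bond, C3-C2 rises to a double bond and C5-C3 drops to a single bond. At the saddle point, C7, C5, C3, C2, N6 and H7 form a ring of six atoms. The product carries a carboxylic acid group on C5 and an amino group on C2, with H7 as the second hydrogen on N6.

The two barriers are taken from the separated molecules; one level serves throughout, B3LYP-D3(BJ)/def2-SVP in the gas phase, for geometries and harmonic frequencies too; in this class two molecules meet at the saddle point. The energy that vibrations keep at absolute zero, the zero-point energy, differs between starting point and saddle point: that difference is added to the electronic barrier. For this step the calculation gives 27.8 kcal/mol in electronic energy and 26.1 kcal/mol with zero-point energy: its correction is -1.7 kcal/mol. 48 steps of the class are counted: their median correction is -1.2 kcal/mol, and four of five run from -2.0 kcal/mol to -0.3 kcal/mol; this step's correction lies inside that range. A margin of 0.9 kcal/mol around the electronic barrier less 1.2 kcal/mol took in at least four in five of these steps: keep it for a further step. The rule's answer for this step is 26.6 kcal/mol, the calculated barrier 26.1 kcal/mol; they part by 0.5 kcal/mol: inside the margin. For steps of this kind the more reliable ωB97M-V/def2-TZVP puts the electronic barrier about 7 kcal/mol higher than B3LYP-D3(BJ)/def2-SVP does, which would make it about 35 kcal/mol for this step.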